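What do people mean by the barrier of a step, when one saddle point can be quoted as several different numbers?

Begin with the bonds that have to be made and broken in `O=[c:5]1[o:3][n:8][c:2](-[c:1]2cccc(-c3cc(F)cc(F)c3)c2)[o:7]1>>O=[C:5]=[O:3].Fc1cc(F)cc(-c2ccc[c:1]([N:8]=[C:2]=[O:7])c2)c1`: C1-N8 forms, while C1-C2, N8-O3 and C5-O7 break. As drawn, from left to right, this step is a loss of carbon dioxide from a dioxazolone to an isocyanate (the Lossen type).

The reactant is drawn with a five-membered ring that carries an aryl group. In that ring N8 is bonded to O3 and C2, and C5, which bears the outer oxygen, is bonded to O3 and O7. In the isocyanate, N8 is bonded to C1 and C2, so the aryl carbon C1 has changed partners from C2 to N8. C2-O7 rises to a double bond, and O3-C5 rises to a double bond in the carbon dioxide that leaves.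

Three questions are open. How high is that saddle point above the reactant? How does its height change with the kind of energy we count? How does it change with the level of theory and the medium?

To fix our terms, what follows is electronic energy at ωB97M-V/def2-TZVP on geometries from B3LYP-D3(BJ)/def2-SVP in the gas phase wherever nothing else is named, with each barrier counted from the reactant at its lowest located minimum. For this step the calculation finds a 44.9 kcal/mol barrier in electronic energy above the reactant at its lowest located minimum at ωB97M-V/def2-TZVP//B3LYP-D3(BJ)/def2-SVP in the gas phase. That is the bare starting value, and every other kind of energy below describes the same saddle point.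

Take the kinds one at a time. With zero-point energy included, the saddle point stands at a 41.7 kcal/mol barrier in electronic energy with zero-point energy above the reactant at its lowest located minimum at ωB97M-V/def2-TZVP//B3LYP-D3(BJ)/def2-SVP in the gas phase. Enthalpy comes next, and the computed value is a 42.5 kcal/mol barrier in enthalpy above the reactant at its lowest located minimum at ωB97M-V/def2-TZVP//B3LYP-D3(BJ)/def2-SVP in the gas phase.

The free energy of activation is the difference in Gibbs free energy between the saddle point and the reactant, the quantity that enters a rate through transition-state theory. For this saddle point the calculation reports a 40.2 kcal/mol barrier in free energy (harmonic, 1 atm) above the reactant at its lowest located minimum at ωB97M-V/def2-TZVP//B3LYP-D3(BJ)/def2-SVP in the gas phase. The low-mode treatment brings a 40.7 kcal/mol barrier in free energy (low modes after Grimme, 1 atm) above the reactant at its lowest located minimum at ωB97M-V/def2-TZVP//B3LYP-D3(BJ)/def2-SVP in the gas phase. Then comes the standard state, with a 40.7 kcal/mol barrier in free energy (low modes after Grimme, 1 M) above the reactant at its lowest located minimum at ωB97M-V/def2-TZVP//B3LYP-D3(BJ)/def2-SVP in the gas phase.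

Now hold the structures still and change only the method. Keeping the structures of the saddle point and of the minima on both sides as B3LYP-D3(BJ)/def2-SVP gave them, the barrier in electronic energy above the reactant at its lowest located minimum in the gas phase is 42.3 kcal/mol at B3LYP-D3(BJ)/def2-SVP, 41.3 kcal/mol at B3LYP-D3(BJ)/6-31G(d), 43.1 kcal/mol at ωB97X-D/6-311+G(d,p), 49.3 kcal/mol at ωB97X-D/def2-SVP and 44.9 kcal/mol at ωB97M-V/def2-TZVP.

Each of these can be set against the level that produced the geometries. One such comparison is that going from B3LYP-D3(BJ)/def2-SVP to ωB97X-D/def2-SVP//B3LYP-D3(BJ)/def2-SVP, in electronic energy in the gas phase, raises the barrier, counted from the reactant at its lowest located minimum, by 7.0 kcal/mol.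

What about the medium? Continuum models come last. For one solvent, going from the gas phase to the SMD (solvation model based on density) continuum model of acetonitrile at B3LYP-D3(BJ)/def2-SVP, in electronic energy, moves the barrier, counted from the reactant at its lowest located minimum, by 0.6 kcal/mol, which counts as about the same. For the other solvent, going from the gas phase to the SMD (solvation model based on density) continuum model of toluene at B3LYP-D3(BJ)/def2-SVP, in electronic energy, moves the barrier, counted from the reactant at its lowest located minimum, by 0.2 kcal/mol, which counts as about the same.

So far everything has been about the climb. Where does the step lead?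

The step closes with a reaction energy in electronic energy between the minima at the two ends of the path at ωB97M-V/def2-TZVP//B3LYP-D3(BJ)/def2-SVP in the gas phase that comes to -41.1 kcal/mol.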